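The question is how high the barrier of the step `C[C:2](=[CH2:8])[C:7](F)=[CH2:5].COC(=O)OC[CH:9]=[O:1]>>COC(=O)OC[C@H:9]1[CH2:5][C:7](F)=[C:2](C)[CH2:8][O:1]1` is, and what that figure depends on.

Two bonds form, C5-C9 and C8-O1. In the same step C9-O1 drops to a single bond, C5-C7 and C2-C8 each drop to a single bond, and C7-C2 rises to a double bond. Fluorine stands on C7, a methyl group on C2 and the oxygen-bearing side chain on C9. The ring of the product holds six atoms: O1, C9, C5, C7, C2 and C8. The step drawn here, read from left to right, is a hetero-Diels-Alder reaction of a diene with a heterodienophile. At the transition state, which is endo, the reacting atoms form a ring of six atoms.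

Three things stay open. Which kind of energy is meant? From which starting point is the barrier counted? Where does the step lead?

The answer needs a convention: unless something else is named, barriers are counted from the separated molecules and given in electronic energy, in the gas phase, at ωB97M-V/def2-TZVP//B3LYP-D3(BJ)/def2-SVP. On that convention the saddle point carries a 22.5 kcal/mol barrier above the separated molecules, in electronic energy at ωB97M-V/def2-TZVP//B3LYP-D3(BJ)/def2-SVP in the gas phase. With zero-point energy the step has a 24.4 kcal/mol barrier above the separated molecules, in electronic energy with zero-point energy at ωB97M-V/def2-TZVP//B3LYP-D3(BJ)/def2-SVP in the gas phase. Enthalpy is the next kind, and here the step has a 23.7 kcal/mol barrier above the separated molecules, in enthalpy at ωB97M-V/def2-TZVP//B3LYP-D3(BJ)/def2-SVP in the gas phase.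

The free energy of activation is the difference in Gibbs free energy between the saddle point and the chosen starting state, at a stated temperature and standard state. The calculation arrives at a 37.7 kcal/mol barrier above the separated molecules, in free energy (harmonic, 1 atm) at ωB97M-V/def2-TZVP//B3LYP-D3(BJ)/def2-SVP in the gas phase. How does the treatment of the low modes enter? With that treatment the step has a 38.5 kcal/mol barrier above the separated molecules, in free energy (low modes after Grimme, 1 atm) at ωB97M-V/def2-TZVP//B3LYP-D3(BJ)/def2-SVP in the gas phase. And the standard state? Referred to a concentration, the free energy comes to a 35.8 kcal/mol barrier above the separated molecules, in free energy (harmonic, 1 M) at ωB97M-V/def2-TZVP//B3LYP-D3(BJ)/def2-SVP in the gas phase. With the low modes treated as before, the figure is a 36.6 kcal/mol barrier above the separated molecules, in free energy (low modes after Grimme, 1 M) at ωB97M-V/def2-TZVP//B3LYP-D3(BJ)/def2-SVP in the gas phase.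

All of these figures start at the separated molecules. The two partners also form a complex, and this minimum at the reactant end of the path is a starting point of its own. From it the step has a 25.4 kcal/mol barrier above the complex of the two partners, in electronic energy at ωB97M-V/def2-TZVP//B3LYP-D3(BJ)/def2-SVP in the gas phase. In free energy the same zero yields a 29.8 kcal/mol barrier above the complex of the two partners, in free energy (harmonic, 1 atm) at ωB97M-V/def2-TZVP//B3LYP-D3(BJ)/def2-SVP in the gas phase. How far apart do the two zeros lie? Counted from the complex of the two partners the barrier in electronic energy at B3LYP-D3(BJ)/def2-SVP in the gas phase is 5.7 kcal/mol higher than counted from the separated molecules. Keep basis-set superposition in mind: with a double-zeta basis, partners that sit close use each other's basis functions, so the complex and the saddle point both come out a few kcal/mol too low relative to the separated molecules.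

Where does the step lead? The calculation finds a reaction energy of -24.8 kcal/mol between the minima at the two ends of the path, in electronic energy at ωB97M-V/def2-TZVP//B3LYP-D3(BJ)/def2-SVP in the gas phase. The path shows a reaction energy of -23.8 kcal/mol between the minima at the two ends of the path, in electronic energy at B3LYP-D3(BJ)/def2-SVP in the gas phase.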